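Which bonds change in the reaction `C[CH:3]=[CH2:1].C=C(C)[CH:5](C)[CH3:6]>>C[CH2:3][CH3:1].C=C(C)[C:5](C)=[CH2:6]`, and between which named atoms?

The reacting carbons of propene, `[CH2:1]=[CH:3]C`, are those of its double bond: C3 bears a methyl group and one hydrogen, and C1 is the methylene end with two hydrogens. The second molecule, `C=C(C)[CH:5](C)[CH3:6]`, is an alkene of six carbons, and its reacting atoms lie beside its double bond. C5 is joined directly to the inner carbon of that double bond, an alkene carbon that also bears a methyl group and ends in a methylene carbon. C5 itself bears H5, one methyl group that takes no part, and the methyl carbon C6, which carries H6 and two further hydrogens.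

What is called its class here: steps of two public data sets, computed anew, whose bonds form, break and change in order between the same elements and in the same pattern as this one's.

The step takes two hydrogens from the six-carbon alkene and gives them to propene. Two bonds break, C5-H5 and C6-H6. Two bonds form, C3-H5 and C1-H6. C3-C1 drops to a single bond, and C5-C6 rises to a double bond. At the saddle point the reacting atoms form a ring of six atoms, running C3, C1, H6, C6, C5, H5 and back to C3. The products are propane, `C[CH2:3][CH3:1]`, in which C3 now bears two hydrogens and C1 three, and the diene `C=C(C)[C:5](=[CH2:6])C`. In the diene the new double bond C5-C6 stands beside the original one, C5 bears a methyl group and the unchanged alkenyl group, and C6 is a methylene end.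

Geometries from B3LYP-D3(BJ)/def2-SVP; on them electronic energies in the gas phase, barriers from the separated molecules. -7.2 kcal/mol: by so much this step's barrier moves from B3LYP/def2-SVP, 45.6 kcal/mol, to B3LYP-D3(BJ)/def2-SVP, 38.4 kcal/mol. The 71 steps of its class computed alike show -5.7 kcal/mol in the median for that change, eight of ten between -6.9 kcal/mol and -4.7 kcal/mol: this step lies under the lower end of that span. A next step of this class computed alike: its barrier at B3LYP/def2-SVP plus the class's median, give or take 1.2 kcal/mol, is what to expect at B3LYP-D3(BJ)/def2-SVP: it held in eight of ten or more of these steps. On this step itself 45.6 kcal/mol with the median added gives 39.9 kcal/mol, 1.5 kcal/mol from the 38.4 kcal/mol at B3LYP-D3(BJ)/def2-SVP: outside that allowance; with nothing added the two barriers lie 7.2 kcal/mol apart; this step is one of the 71 steps counted.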